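`CC(C)(C)[C:3]1=[CH:10][C@:11]2(F)[C:5](=O)[O:1][C@H:8]1[CH:9]=[CH:7]2>>O=[C:5]=[O:1].CC(C)(C)[c:3]1[cH:8][cH:9][cH:7][c:11](F)[cH:10]1`

`O=[C:5]1[O:1][C@@H:8]2[CH:9]=[CH:7][C@@:11]1(F)[CH:10]=[C:3]2c1ccco1>>O=[C:5]=[O:1].F[c:11]1[cH:7][cH:9][cH:8][c:3](-c2ccco2)[cH:10]1`

Taken from left to right as drawn, the one reaction is a retro-Diels-Alder loss of carbon dioxide from the bicyclic adduct of a 2-pyrone and an alkyne and so is the other.

The single change between the two structures is the group on C3: a tert-butyl group in the tert-butyl member, a 2-furyl group in the 2-furyl member. Each left-hand side is one bicyclic molecule. Its carbon ring runs C3, C10, C11, C7, C9, C8, with double bonds at C10-C3 and C7-C9, and a bridge of C5 and O1 spans it from C11 to C8. C5 also carries a carbonyl oxygen, and C11 carries fluorine. Each right-hand side is two molecules: carbon dioxide, made of C5, O1 and the carbonyl oxygen, and a benzene ring built from the carbons of that ring.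

In both members C11-C5 breaks and C8-O1 breaks, and the bridge is gone. No new bond joins atoms that were apart on the left-hand side. O1-C5 rises to a double bond in carbon dioxide. In the ring, C11-C7, C11-C10, C9-C8 and C8-C3 gain double-bond character, and C10-C3 and C7-C9, drawn double on the left-hand side, become bonds of the benzene ring.

On the left-hand side the changed group sits on C3, next to C8, the ring end of the broken C8-O1, and C10 stands between C3 and C11, the ring end of the broken C11-C5. On the right-hand side it sits on C3 of the benzene ring, with C10 between it and the fluorine-bearing C11.

The level B3LYP-D3(BJ)/def2-SVP and electronic energy are common to the four reaction energies; lower means more negative or less positive, and a lower member is named only where the two differ by more than 1.0 kcal/mol; one definition serves both members: right-hand side less left-hand side, taken between the separate, relaxed molecules of the two sides; structures are not part of the comparison: reactants and products are the gas-phase ones in both media.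

The tert-butyl member's reaction energy in the gas phase amounts to -48.9 kcal/mol, the 2-furyl member's to -51.0 kcal/mol; the difference comes to 2.1 kcal/mol, and the lower value belongs to the 2-furyl member.

Taken in a conductor-like polarizable continuum model of toluene, the reaction energy is -47.0 kcal/mol in the tert-butyl member's case and -49.1 kcal/mol in the 2-furyl member's: a difference of 2.1 kcal/mol, and the 2-furyl member lies lower.

Run the 2-furyl member's reaction forwards and the tert-butyl member's backwards, on paper: the energy of that exchange is the 2-furyl member's reaction energy less the tert-butyl member's.

The tert-butyl member's reaction energy shifts by +1.9 kcal/mol between the gas phase and the conductor-like model of toluene; the 2-furyl member's shifts by +1.9 kcal/mol: the difference stays at -2.1 kcal/mol, the same to the tenth.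

For 326 pairs from 245 reactions of the class, a pair's difference changes by a median of 0.1 kcal/mol, against 1.6 kcal/mol for a reaction energy alone, both as sizes; in eight pairs out of ten the change is 0.3 kcal/mol or less; of 247 pairs with a lower member in the gas phase, that member is still the lower in the conductor-like model of toluene in 239, the other one in none, and the call is too close in 8; this pair is part of that count.

On a further pair from this class, the difference in the conductor-like model of toluene can be put equal to the one in the gas phase, a rule that is off by 0.3 kcal/mol or less eight times out of ten; of the 247 ranked pairs the ranking survives in 239; for a single reaction energy the median shift is 1.6 kcal/mol, two times the difference's 0.1 kcal/mol or more; what is measured is the change of medium, not the error of the continuum model.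

In this pair the difference is the same to the tenth at both settings, within the rule's 0.3 kcal/mol; the ranking is the same both times: the 2-furyl member lies lower in the gas phase and in the conductor-like model of toluene.

How often such an estimate holds was counted on some computed cases of the class; for further cases it may hold less often.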